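Two bonds have to be made in `C1CC1[N+:3](=[CH2:4])[O-:8].C[C:1]1=[C:5](C)C(=O)OC1=O>>C[C@:1]12C(=O)OC(=O)[C@@:5]1(C)[O:8][N:3](C1CC1)[CH2:4]2`: C4-C1 and O8-C5. What else changes in the drawing? C4-N3 drops to a single bond, and C1-C5 drops to a single bond. Now place the atoms for yourself. C4 is the methylene carbon on N3, and O8 is the oxygen on that same nitrogen. C1 and C5 are the two alkene carbons of the ring, and each carries a methyl group.

The step drawn here, read from left to right, is a 1,3-dipolar cycloaddition of a nitrone to an alkene.

Where do the geometries come from? The saddle point and the minima on both sides were optimised at B3LYP-D3(BJ)/def2-SVP in the gas phase. At that saddle point the reacting atoms form a ring of five atoms, and the shape is endo. The other two levels, B3LYP/6-31G(d) and PBE0-D3(BJ)/def2-SVP, are single points on those structures. So you have two questions to keep in mind. How high is the barrier at each level? And how far do the levels lie from the geometry's own?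

Energies are given in electronic energy at B3LYP-D3(BJ)/def2-SVP in the gas phase and a barrier is counted from the separated molecules, unless something else is named. Start with the geometry's own level, where the calculation finds a 2.4 kcal/mol barrier above the separated molecules, in electronic energy at B3LYP-D3(BJ)/def2-SVP in the gas phase. The next single point gives a 13.2 kcal/mol barrier above the separated molecules, in electronic energy at B3LYP/6-31G(d)//B3LYP-D3(BJ)/def2-SVP in the gas phase. The last one gives a 0.5 kcal/mol barrier above the separated molecules, in electronic energy at PBE0-D3(BJ)/def2-SVP//B3LYP-D3(BJ)/def2-SVP in the gas phase. Counted from the complex, the same saddle point stands at an 11.7 kcal/mol barrier above the complex of the two partners, in electronic energy at PBE0-D3(BJ)/def2-SVP//B3LYP-D3(BJ)/def2-SVP in the gas phase. One caution: in a basis of this size each partner borrows the other's basis functions once the two are close, which lowers the complex and the transition state by a few kcal/mol against the separated molecules (basis-set superposition).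

What about the two ends of the path? For the geometry's own level you get a reaction energy of -25.2 kcal/mol between the separate, relaxed molecules of the two sides, in electronic energy at B3LYP-D3(BJ)/def2-SVP in the gas phase. The next single point brings a reaction energy of -17.3 kcal/mol between the separate, relaxed molecules of the two sides, in electronic energy at B3LYP/6-31G(d)//B3LYP-D3(BJ)/def2-SVP in the gas phase. The last one brings a reaction energy of -31.9 kcal/mol between the separate, relaxed molecules of the two sides, in electronic energy at PBE0-D3(BJ)/def2-SVP//B3LYP-D3(BJ)/def2-SVP in the gas phase.

Now set the barriers side by side, in the same order of levels. With B3LYP-D3(BJ)/def2-SVP as the reference, B3LYP/6-31G(d)//B3LYP-D3(BJ)/def2-SVP gives a barrier, counted from the separated molecules, that is 10.8 kcal/mol higher, in electronic energy in the gas phase. Turning to the remaining level, with B3LYP-D3(BJ)/def2-SVP as the reference, PBE0-D3(BJ)/def2-SVP//B3LYP-D3(BJ)/def2-SVP gives a barrier, counted from the separated molecules, that is 1.9 kcal/mol lower, in electronic energy in the gas phase.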